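A: Start with the bonds. In `[O:7]1[CH2:3][NH:4][CH2:8]1` C8-N4 breaks and C3-O7 breaks. Nothing new forms between the fragments.

B: And the two bonds that stay?

A: C8-O7 rises to a double bond, and C3-N4 rises to a double bond. The ring falls apart into `[NH:4]=[CH2:3]` and `[O:7]=[CH2:8]`.

B: The drawn reactant is a ring of four atoms: O7, C3, N4, C8. Which atoms take part at the saddle point?

A: The same ones. At the saddle point the reacting atoms form a ring of four atoms.

B: Then the questions. How high is the barrier for splitting this ring? And how does the number differ when other levels are put on the same set of optimised structures, saddle point and minima alike?

A: A convention is needed at this point: the level is B3LYP-D3(BJ)/def2-SVP in the gas phase and the energies are given in electronic energy, unless something else is named; a barrier is counted from the minimum at the reactant end of the path. The other levels are single points on those structures.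

B: Begin with the geometry's own level.

A: There the cleavage has a 41.5 kcal/mol barrier in electronic energy above the minimum at the reactant end of the path at B3LYP-D3(BJ)/def2-SVP in the gas phase.

B: Next, the level of the same name that lacks the correction term.

A: For it the result is a 41.9 kcal/mol barrier in electronic energy above the minimum at the reactant end of the path at B3LYP/def2-SVP//B3LYP-D3(BJ)/def2-SVP in the gas phase.

B: Now the two levels with the other basis set.

A: One of them assigns the step a 45.9 kcal/mol barrier in electronic energy above the minimum at the reactant end of the path at M06-2X/def2-TZVP//B3LYP-D3(BJ)/def2-SVP in the gas phase.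

B: And the remaining one?

A: It yields a 43.1 kcal/mol barrier in electronic energy above the minimum at the reactant end of the path at ωB97M-V/def2-TZVP//B3LYP-D3(BJ)/def2-SVP in the gas phase.

B: Where do the two fragments lie against the ring, level by level?

A: In the same sequence of levels. The geometry's own level has a reaction energy of -2.4 kcal/mol in electronic energy between the minima at the two ends of the path at B3LYP-D3(BJ)/def2-SVP in the gas phase. Its uncorrected partner has a reaction energy of -2.6 kcal/mol in electronic energy between the minima at the two ends of the path at B3LYP/def2-SVP//B3LYP-D3(BJ)/def2-SVP in the gas phase.

B: And the other two?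

A: The calculation finds a reaction energy of 1.3 kcal/mol in electronic energy between the minima at the two ends of the path at M06-2X/def2-TZVP//B3LYP-D3(BJ)/def2-SVP in the gas phase. The fourth value is a reaction energy of 0.1 kcal/mol in electronic energy between the minima at the two ends of the path at ωB97M-V/def2-TZVP//B3LYP-D3(BJ)/def2-SVP in the gas phase.

B: Back to the barrier. What are the shifts, each against the level of the geometry?

A: Set against B3LYP-D3(BJ)/def2-SVP, B3LYP/def2-SVP//B3LYP-D3(BJ)/def2-SVP moves the barrier, counted from the minimum at the reactant end of the path, by 0.4 kcal/mol, which counts as about the same, both in electronic energy in the gas phase.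

B: Go on.

A: Set against B3LYP-D3(BJ)/def2-SVP, M06-2X/def2-TZVP//B3LYP-D3(BJ)/def2-SVP raises the barrier, counted from the minimum at the reactant end of the path, by 4.4 kcal/mol, both in electronic energy in the gas phase.

B: And the fourth level?

A: Set against B3LYP-D3(BJ)/def2-SVP, ωB97M-V/def2-TZVP//B3LYP-D3(BJ)/def2-SVP raises the barrier, counted from the minimum at the reactant end of the path, by 1.6 kcal/mol, both in electronic energy in the gas phase.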